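The cyclobutyl member: `C=C/[CH:9]=[CH:3]\[CH:2]=[CH:1]/[CH2:4]C1CCC1>>C=C[CH2:9]/[CH:3]=[CH:2]\[CH:1]=[CH:4]\C1CCC1`. The 3,5-difluorophenyl member: `C=C/[CH:9]=[CH:3]\[CH:2]=[CH:1]/[CH2:4]c1cc(F)cc(F)c1>>C=C[CH2:9]/[CH:3]=[CH:2]\[CH:1]=[CH:4]\c1cc(F)cc(F)c1`. One class holds both reactions shown: taken from left to right as drawn, either one is a [1,5]-sigmatropic hydrogen shift.

Both reactions share one open carbon chain: a vinyl group stands on C9, and C9 is joined through C3, C2 and C1 to C4. On the left-hand side of each reaction stands a triene. Its three carbon-carbon double bonds are those of the vinyl group, C9-C3 and C1-C2, and C4 is a saturated carbon that bears H4, a second hydrogen atom and the varied group. On the right-hand side stands an isomeric triene, in which C9 is the saturated carbon, bearing the former H4 and a second hydrogen atom, while C4 keeps one hydrogen atom and the varied group. H4-C9 is the new bond of the right-hand side, and H4-C4 is lost. C2-C3 and C4-C1 are double bonds on the right-hand side, and C9-C3 and C1-C2 are single bonds there. The varied group is a saturated four-membered ring in the cyclobutyl member and a benzene ring with two fluorine atoms in the 3,5-difluorophenyl member. In both members a ring carbon of this group is bonded directly to C4, an atom whose bonds change. On the left-hand side the group shares C4 with H4; on the right-hand side it stands on one end of the double bond C4-C1. The atoms C1, C2 and C3 lie between C4 and C9.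

Reaction energies are ranked with their signs, the more negative being the lower, and not ranked at 1.0 kcal/mol or less apart; either member's reaction energy is a difference between the reactant and the product, each at its lowest located minimum: right-hand side less left-hand side; reactants and products keep their gas-phase structures, and the solvent model is applied to these in a single-point calculation; neither the kind of energy nor the level changes: each number is an electronic reaction energy at B3LYP-D3(BJ)/def2-SVP. The reaction energies in the gas phase are 4.9 kcal/mol (the cyclobutyl member) and 1.0 kcal/mol (the 3,5-difluorophenyl member), so that the 3,5-difluorophenyl member lies 3.9 kcal/mol lower. Taken in a conductor-like polarizable continuum model of acetonitrile, the reaction energy is 5.0 kcal/mol in the cyclobutyl member's case and 1.0 kcal/mol in the 3,5-difluorophenyl member's; the 3,5-difluorophenyl member's reaction energy is the lower of the two, by 4.0 kcal/mol. The 3,5-difluorophenyl member's reaction energy less the cyclobutyl member's equals the energy of an exchange on paper, in which the 3,5-difluorophenyl member's reaction runs forwards and the cyclobutyl member's backwards. Putting the conductor-like model of acetonitrile in place of the gas phase shifts the cyclobutyl member's reaction energy by +0.1 kcal/mol and the 3,5-difluorophenyl member's by 0.0 kcal/mol; the difference between the two changes by 0.1 kcal/mol, from -3.9 kcal/mol to -4.0 kcal/mol. For this class the count runs over 206 pairs, which draw on 137 reactions: a pair's difference changes by a median of 0.3 kcal/mol, against 0.3 kcal/mol for a reaction energy alone, both as sizes; in eight pairs out of ten the change is 0.8 kcal/mol or less; a lower member can be named in the gas phase in 120 pairs: in the conductor-like model of acetonitrile the same member is lower in 91, the other in none, and the call is too close in 29; this pair was itself counted for the class. If a further pair from the class is to be judged, the difference in the conductor-like model of acetonitrile can be put equal to the one in the gas phase, a rule that is off by 0.8 kcal/mol or less eight times out of ten; the lower member stays the lower in 91 of 120 pairs that can be ranked; for a single reaction energy the median shift, 0.3 kcal/mol, is not above the 0.3 kcal/mol by which a difference changes; what is measured is the change of medium, not the error of the continuum model. For this pair the rule is off by 0.1 kcal/mol, a miss within the 0.8 kcal/mol that covers eight pairs in ten; the ranking is the same both times: the 3,5-difluorophenyl member lies lower in the gas phase and in the conductor-like model of acetonitrile.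

How often such an estimate holds was counted on some computed cases of the class; for further cases it may hold less often.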